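Let us put the step on the board and read the groups off it: `C[C:6](=[O:9])/[CH:8]=[CH:5]/C(F)(F)F.CN(C)[CH:3]=[CH2:1]>>CN(C)[C@@H:3]1[O:9][C:6](C)=[CH:8][C@@H:5](C(F)(F)F)[CH2:1]1`. C5 carries the trifluoromethyl group and is joined through C8 to the carbonyl carbon C6, which carries a methyl group and the oxygen O9. C3 carries the dimethylamino group, and C1 is a bare methylene end. Two bonds form, C5-C1 and O9-C3, and a six-membered ring closes. C6-O9 drops to a single bond, C5-C8 drops to a single bond, C1-C3 drops to a single bond, and C8-C6 rises to a double bond. As drawn, from left to right, this step is a hetero-Diels-Alder reaction of a heterodiene with an alkene.

What might we say from this drawing alone? The forecaster reasoned that the trifluoromethyl group and the carbonyl made the heterodiene strongly electron poor. It reasoned that the dimethylamino nitrogen made the alkene strongly electron rich. The forecaster expected this polarized pairing to lower the barrier beneath that of an ordinary cycloaddition. The forecaster thought that trading two pi bonds for two sigma bonds should run downhill. It reasoned that nitrogen and oxygen on the same ring carbon would add further stabilization.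

Now we leave the drawing and fix our terms. The level is ωB97M-V/def2-TZVP//B3LYP-D3(BJ)/def2-SVP in the gas phase, the energies are given in electronic energy and a barrier is counted from the separated molecules, unless something else is named. The saddle point in front of us has the reacting atoms in a ring of six atoms, in the exo arrangement. The calculation places it at a barrier of 11.5 kcal/mol above the separated molecules, in electronic energy at ωB97M-V/def2-TZVP//B3LYP-D3(BJ)/def2-SVP in the gas phase. The blind forecast of 9.0 kcal/mol for the barrier in electronic energy above the separated molecules at ωB97M-V/def2-TZVP//B3LYP-D3(BJ)/def2-SVP in the gas phase was 2.5 kcal/mol too low.

Let us move our zero to the reactant end of the path, where the same saddle point carries a barrier of 17.6 kcal/mol above the complex of the two partners, in electronic energy at ωB97M-V/def2-TZVP//B3LYP-D3(BJ)/def2-SVP in the gas phase. How far apart do the two zeros lie? Counted from the complex of the two partners the barrier in electronic energy at B3LYP-D3(BJ)/def2-SVP in the gas phase is 8.9 kcal/mol higher than counted from the separated molecules. The depth of the complex is no sharp number here: in a double-zeta basis close partners borrow each other's basis functions, and that lowers both the complex and the transition state by a few kcal/mol against the separated molecules.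

Next we turn to the level of theory. With the saddle point and the minima on both sides kept as optimised at B3LYP-D3(BJ)/def2-SVP, the barrier in electronic energy above the separated molecules in the gas phase comes to 3.8 kcal/mol at B3LYP-D3(BJ)/def2-SVP, 10.0 kcal/mol at M06-2X/def2-TZVP, 7.6 kcal/mol at ωB97X-D/def2-SVP and 11.5 kcal/mol at ωB97M-V/def2-TZVP. On the board we write the shift for each entry: with B3LYP-D3(BJ)/def2-SVP as the reference, M06-2X/def2-TZVP//B3LYP-D3(BJ)/def2-SVP gives a barrier, counted from the separated molecules, that is 6.2 kcal/mol higher, in electronic energy in the gas phase. Beside that entry, with B3LYP-D3(BJ)/def2-SVP as the reference, ωB97X-D/def2-SVP//B3LYP-D3(BJ)/def2-SVP gives a barrier, counted from the separated molecules, that is 3.8 kcal/mol higher, in electronic energy in the gas phase.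

Last, we put the reacting pair into continuum models. The barrier, counted from the separated molecules, moves by 0.1 kcal/mol on the way from the gas phase into a conductor-like polarizable continuum model of acetonitrile, at B3LYP-D3(BJ)/def2-SVP, in electronic energy: the two values count as about the same. In the second model of that solvent, the barrier, counted from the separated molecules, moves by 0.4 kcal/mol on the way from the gas phase into the SMD (solvation model based on density) continuum model of acetonitrile, at B3LYP-D3(BJ)/def2-SVP, in electronic energy: the two values count as about the same. Then we switch solvents: the barrier, counted from the separated molecules, moves by 0.0 kcal/mol on the way from the gas phase into a conductor-like polarizable continuum model of toluene, at B3LYP-D3(BJ)/def2-SVP, in electronic energy: the two values count as about the same. The final entry in this column reads the same way for its own model: the barrier, counted from the separated molecules, moves by 0.8 kcal/mol on the way from the gas phase into the SMD (solvation model based on density) continuum model of toluene, at B3LYP-D3(BJ)/def2-SVP, in electronic energy: the two values count as about the same.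

Where does the step lead? The step ends with a reaction energy that comes to -34.9 kcal/mol between the separate, relaxed molecules of the two sides, in electronic energy at ωB97M-V/def2-TZVP//B3LYP-D3(BJ)/def2-SVP in the gas phase. The blind forecast of -28.0 kcal/mol for the reaction energy in electronic energy between the separate, relaxed molecules of the two sides at ωB97M-V/def2-TZVP//B3LYP-D3(BJ)/def2-SVP in the gas phase was 6.9 kcal/mol too high. The path itself has a reaction energy that comes to -25.6 kcal/mol between the minima at the two ends of the path, in electronic energy at ωB97M-V/def2-TZVP//B3LYP-D3(BJ)/def2-SVP in the gas phase. The geometry's own method gives a reaction energy that comes to -22.6 kcal/mol between the minima at the two ends of the path, in electronic energy at B3LYP-D3(BJ)/def2-SVP in the gas phase.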